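`CC(C)[C:6]1([N+:9](C)(C)[O-:8])CC[CH2:2]1>>CC(C)[C:6]1=[CH:2]CC1.C[N:9](C)[OH:8]`

`C[C:6]1([N+:9](C)(C)[O-:8])CC[CH2:2]1>>C[C:6]1=[CH:2]CC1.C[N:9](C)[OH:8]`

Each of the two reactions drawn here, read from left to right, is a Cope elimination.

The single change between the two structures is the alkyl group on C6: the isopropyl member carries an isopropyl group there, the methyl member a methyl group. Each reactant is a tertiary amine oxide built on a four-membered carbon ring. C6 is a ring carbon with no hydrogen; besides the varied group it bears N9, a nitrogen with two methyl groups and O8. N9 carries the formal positive charge and O8 the formal negative charge. C2 is a methylene carbon of the ring, bonded to C6, and H2 is one of its two hydrogens. In both members the same changes are drawn: the H2-O8 bond forms, the H2-C2 bond breaks and the C6-N9 bond breaks, while C2-C6 rises to a double bond. The varied group is bonded directly to C6, itself a reacting atom. Each reaction gives two molecules: a cyclobutene with the varied group on its alkene carbon C6, and dimethylhydroxylamine, in which O8 bears the former H2.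

Either member's barrier starts from the reactant at its lowest located minimum; the energies at both levels rest on the geometries optimised at B3LYP-D3(BJ)/def2-SVP; the barriers are given in electronic energy, in the gas phase; no lower barrier is named where the two lie within 1.0 kcal/mol.

At B3LYP/def2-SVP, the isopropyl member has a barrier of 16.0 kcal/mol and the methyl member one of 22.0 kcal/mol: the isopropyl member has the lower barrier, by 6.0 kcal/mol.

The isopropyl member's barrier stands at 17.9 kcal/mol and the methyl member's at 23.5 kcal/mol at B3LYP-D3(BJ)/def2-SVP, a gap of 5.6 kcal/mol with the isopropyl member as the lower.

The change from B3LYP/def2-SVP to B3LYP-D3(BJ)/def2-SVP moves the isopropyl member's barrier by +1.9 kcal/mol and the methyl member's by +1.5 kcal/mol; the methyl member's barrier less the isopropyl member's makes a gap of +6.0 kcal/mol before the change and of +5.6 kcal/mol after, a move of 0.4 kcal/mol.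

Over 65 counted pairs, made of 82 reactions of this class, the median size of a barrier's move is 1.0 kcal/mol, that of a gap's move 0.7 kcal/mol; 1.8 kcal/mol or less is the move of eight gaps in ten; where the gap is called at B3LYP/def2-SVP, in 49 pairs, the order holds at B3LYP-D3(BJ)/def2-SVP in 45, turns in none and is too close to call in 4; the class's count takes in this pair too.

When a further pair of the class is taken up, what the gap is at B3LYP/def2-SVP serves as the estimate at B3LYP-D3(BJ)/def2-SVP, and eight of ten stay within 1.8 kcal/mol of that; a barrier by itself moves by 1.0 kcal/mol in the median, more than a gap (0.7 kcal/mol) but less than twice as far; what is counted is what the change of level does to a pair's gap, not the error of either level.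

The gap of this pair moves by 0.4 kcal/mol, which lies within the 1.8 kcal/mol that covers eight cases of ten; the order of the two holds, with the isopropyl member the lower at B3LYP/def2-SVP as at B3LYP-D3(BJ)/def2-SVP.

How often such an estimate holds was counted on some computed cases of the class; for further cases it may hold less often.

With the geometries unchanged, a better level, ωB97M-V/def2-TZVP, gives barriers of 27.9 kcal/mol for the isopropyl member and 33.6 kcal/mol for the methyl member.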